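Let us put the step on the board: `C=[CH:8][C@@H:2](O)/[CH:7]=[N:1]/N>>C=[CH:8][N:1](N)/[CH:7]=[CH:2]/O`. The forecaster thought that a vinyl carbon was being carried from one end of a three-atom unit to the other.

We read the drawing slowly. On the left, C2 carries the hydroxyl group and holds the vinyl group through C8, and C7 stands between C2 and N1, with a double bond from C7 to N1. N1 bears an amino group on both sides of the arrow. On the right, C8 sits on N1, and the hydroxyl group stays on C2. The methylene end stays double-bonded to C8 throughout. So C2-C8 breaks, C8-N1 forms, C2-C7 rises to a double bond and C7-N1 drops to a single bond.

The forecaster reasoned that a carbon shifting across a three-atom pi system would be orbitally awkward. It pictured C8 spanning C2 and N1 in a tight four-membered arrangement. The forecaster argued that neither partial bond would be well aligned with the pi system, and it concluded that this awkward geometry would set the barrier. The forecaster expected the hydroxyl group on C2 to soften that barrier somewhat. It thought the amino group on N1 would help by feeding the new bond. The forecaster judged that no strong pull toward either end would arise, and it expected a central transition state. The forecaster reasoned that C2-C8 would be the longer of the two partial bonds at that point. It argued that C8-N1 should be the shorter one since nitrogen bonds should be shorter.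

Now we turn to the calculation and take one thing at a time. In the calculation, the path runs in one stage, and the saddle point has a single imaginary frequency of 557i cm-1. Looking along that mode, of the stretching of the two forming and breaking bonds in the imaginary mode, C2-C8 makes up 57%.

We take the lengths next, starting with the bond that is lost. The optimised structures have C2-C8 at 1.51 Å at the reactant end of the path, and then C2-C8 at 1.83 Å at the transition state. The forecast of 2.18 Å for C2-C8 came out 0.35 Å too long.

The new bond comes next on the board. Its computed lengths are C8-N1 at 1.38 Å at the product end of the path and C8-N1 at 1.58 Å at the transition state. The forecast of 2.02 Å for C8-N1 came out 0.44 Å too long.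

Lengths are one measure, and we want a second one for the same bonds. The bond orders are of Wiberg's kind, in the IAO basis and the charges are IAO charges, at B3LYP-D3(BJ)/def2-SVP. The two bonds that form and break stand at a C8-N1 bond order of 0.75 at the transition state and a C2-C8 bond order of 0.62. Along the backbone we write down a C2-C7 bond order of 1.17 and a C7-N1 bond order of 1.50.

Where does the charge sit on the atoms of the shift? For the migrating carbon we write -0.13 e on C8 at the reactant end of the path and -0.05 e on C8 at the transition state. For the carbon it leaves we have 0.09 e on C2 at the reactant end of the path and 0.03 e on C2 at the transition state. For the nitrogen that receives it we note -0.15 e on N1 at the reactant end of the path and 0.03 e on N1 at the transition state.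

How far have the bonds come? C8-N1 has covered 65% of the way to its product bond order, and C2-C8 has covered 39% of the way to its product bond order. At the transition state, C2-C8 is less advanced than C8-N1. The two forming and breaking bonds have made 52% of their change in bond order on average at the transition state, with a synchronicity of 0.74 at the transition state. As for the look of the saddle point, the blind forecast that the transition state would be central holds: this is a central transition state.

That leaves the energy, which we have kept for the end of the board. Barriers are counted from the minimum at the reactant end of the path; unless something else is named they are given in electronic energy, in the gas phase, at ωB97M-V/def2-TZVP//B3LYP-D3(BJ)/def2-SVP. The step as a whole carries a reaction energy of 6.6 kcal/mol in electronic energy between the minima at the two ends of the path at ωB97M-V/def2-TZVP//B3LYP-D3(BJ)/def2-SVP in the gas phase. For the climb, the calculation gives a barrier in electronic energy above the minimum at the reactant end of the path at ωB97M-V/def2-TZVP//B3LYP-D3(BJ)/def2-SVP in the gas phase that comes to 72.0 kcal/mol. The blind forecast of 47.0 kcal/mol for the barrier in electronic energy above the minimum at the reactant end of the path at ωB97M-V/def2-TZVP//B3LYP-D3(BJ)/def2-SVP in the gas phase came out 25.0 kcal/mol too low.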